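`CC(=O)N[CH2:3][CH2:2][Se@@:5](C)=[O:6]>>CC(=O)N[CH:3]=[CH2:2].C[Se:5][OH:6]`

`COC(=O)c1ccc([CH2:3][CH2:2][Se@:5](C)=[O:6])cc1>>COC(=O)c1ccc([CH:3]=[CH2:2])cc1.C[Se:5][OH:6]`

Taken from left to right as drawn, the one reaction is a selenoxide syn elimination and so is the other.

Both reactions share one labelled core of five atoms: H3, C3, C2, Se5 and O6. On the left-hand side of each stands a single molecule with a two-carbon chain, in which C2 is bonded to Se5 and C3 carries H3. Se5 also bears a methyl group and a doubly bonded O6. On the right-hand side of each stand two molecules: an alkene whose double bond joins C3 and C2, and a small molecule in which the methyl group is bonded to Se5, Se5 to O6, and O6 to the former H3. H3-O6 forms as a new bond. H3-C3 breaks, and C2-Se5 is lost. C3-C2 rises to a double bond. The selenium-oxygen bond, double as drawn on the left, is single as drawn on the right.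

The one group that is changed stands on C3. In the acetamido member it is the acetamido group, bonded to C3 through its nitrogen atom. In the 4-(methoxycarbonyl)phenyl member it is a benzene ring, bonded to C3 through a ring carbon and bearing the ester group in the para position. On both sides of each reaction, the changed group is bonded directly to C3, an atom whose bonds change. The ester group itself lies further off, across the ring.

Two reaction energies within 1.0 kcal/mol of each other are too close to call; otherwise the more negative one is named as the lower; for both members the reaction energy is taken between the separate, relaxed molecules of the two sides, right-hand side less left-hand side; the four reaction energies are electronic energies, computed for the gas phase; at neither level is a structure relaxed again: reactants and products stand as optimised at B3LYP-D3(BJ)/def2-SVP.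

The acetamido member's reaction energy at B3LYP-D3(BJ)/def2-SVP amounts to 0.1 kcal/mol, the 4-(methoxycarbonyl)phenyl member's to 1.5 kcal/mol: the acetamido member is lower in reaction energy by 1.4 kcal/mol.

At B3LYP-D3(BJ)/def2-TZVP the reaction energy of the acetamido member is -0.1 kcal/mol and that of the 4-(methoxycarbonyl)phenyl member 1.4 kcal/mol; the two differ by 1.5 kcal/mol, with the acetamido member the lower.

Subtracting the acetamido member's reaction energy from the 4-(methoxycarbonyl)phenyl member's gives the energy of a formal exchange: the 4-(methoxycarbonyl)phenyl member's reaction forwards, the acetamido member's backwards.

Between B3LYP-D3(BJ)/def2-SVP and B3LYP-D3(BJ)/def2-TZVP the shifts in reaction energy are -0.2 kcal/mol for the acetamido member, -0.1 kcal/mol for the 4-(methoxycarbonyl)phenyl member; the difference was +1.4 kcal/mol and becomes +1.5 kcal/mol: a change of 0.1 kcal/mol.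

Within the class (62 counted pairs from 64 reactions), the median shift of a reaction energy is 0.4 kcal/mol in size, the median change of a difference 0.3 kcal/mol; eight in ten differences change by 0.8 kcal/mol or less; ranking is possible at B3LYP-D3(BJ)/def2-SVP for 46 pairs: at B3LYP-D3(BJ)/def2-TZVP the ranking comes out the same in 43, opposite in none, too close to call in 3; this pair was itself counted.

If the pair is a new one of this class, no correction is applied: the difference at B3LYP-D3(BJ)/def2-SVP is taken over at B3LYP-D3(BJ)/def2-TZVP, and eight times out of ten that misses by 0.8 kcal/mol or less; in 43 of the 46 ranked pairs the lower member stays the same; the 0.3 kcal/mol of a difference compares with 0.4 kcal/mol for a reaction energy on its own: larger, though not double; agreement between the two settings is counted; the accuracy of either level is a separate matter.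

For this pair the rule is off by 0.1 kcal/mol, a miss within the 0.8 kcal/mol that covers eight pairs in ten; and the acetamido member keeps the lower reaction energy from B3LYP-D3(BJ)/def2-SVP to B3LYP-D3(BJ)/def2-TZVP.

How often such an estimate holds was counted on some computed cases of the class; for further cases it may hold less often.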